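The forecaster could see the two drawn structures, the list of bonds that change and the method to be used; it could see no energy, no length and no bond order. The reactant `C=[C:2]1[CH:9]=N[CH:4]=[CH:3]1` is a five-membered ring that holds one nitrogen and carries a methylene group outside the ring on C2. The product `C=[C:2]=[CH:3][CH:4]1N=[CH:9]1` is a three-membered ring of C4, nitrogen and C9, attached through C4 to a chain of three cumulated carbons. Reading one structure against the other, C2-C9 breaks and C9-C4 forms. C9 keeps its nitrogen neighbour and exchanges C2 for C4, while C2, C3 and C4 stay linked as a chain. C2-C3 rises to a double bond, and C4-C3 drops to a single bond. The reacting atoms C2, C3, C4 and C9 close a ring of four atoms at the transition state.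

The forecaster reasoned that the reactant is a conjugated and relaxed ring, whereas the product was thought to pair a small unsaturated ring with an allene. The step should therefore cost much energy. From that the forecaster inferred that the transition state would look like the product. It reasoned that delocalisation over the C2-C3-C4 unit and the nitrogen lone pair would keep the barrier below the cost of a plain homolysis, but it thought that a shift of carbon through so small a ring would remain demanding. For the geometry the forecaster pictured C2-C9 as clearly stretched from a normal single bond at the saddle point. The new contact C9-C4 was expected to be close to bonding there.

The geometry comes first. In the optimised reactant the calculation finds C2-C9 measuring 1.48 Å at the reactant end of the path, and the saddle point shows C2-C9 measuring 2.06 Å at the transition state. For this breaking bond, the forecast of 2.15 Å for C2-C9 was 0.09 Å too long, which counts as a hit. The partner bond appears in the same structure as C9-C4 measuring 1.70 Å, on its way to C9-C4 measuring 1.45 Å at the product end of the path. The blind forecast of 1.85 Å for C9-C4 at the transition state was 0.15 Å too long, which counts as a hit. The saddle point is characterised by a single imaginary frequency of 748i cm-1; of the stretching of the two forming and breaking bonds in the imaginary mode, C2-C9 makes up 52%, and of the stretching of the two forming and breaking bonds in the imaginary mode, C9-C4 makes up 48%.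

How far the electronic reorganisation has come is a question for bond orders; the bond orders are of Wiberg's kind, in the IAO basis and the charges are IAO charges, at B3LYP-D3(BJ)/def2-SVP. The two bonds that change partners appear as C9-C4 with a bond order of 0.61 at the transition state and C2-C9 with a bond order of 0.42. The chain that carries the migration has C2-C3 with a bond order of 1.56 and C4-C3 with a bond order of 1.27. Expressed as progress, C9-C4 has covered 62% of the way to its product bond order, and C2-C9 has covered 61% of the way to its product bond order. On average the two forming and breaking bonds stand at 61% of their change in bond order, with a synchronicity of 1.00 at the transition state, and the path runs in one stage. On the placement of the saddle point along the path, the blind forecast that the transition state would be late holds: the saddle point is late.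

The energies remain, and their convention is stated once: the level is ωB97M-V/def2-TZVP//B3LYP-D3(BJ)/def2-SVP in the gas phase and the energies are given in electronic energy, unless something else is named; a barrier is counted from the minimum at the reactant end of the path. Between reactant and product the calculation gives a 53.0 kcal/mol reaction energy in electronic energy between the minima at the two ends of the path at ωB97M-V/def2-TZVP//B3LYP-D3(BJ)/def2-SVP in the gas phase. The climb to the four-atom ring is a barrier in electronic energy above the minimum at the reactant end of the path at ωB97M-V/def2-TZVP//B3LYP-D3(BJ)/def2-SVP in the gas phase that comes to 99.8 kcal/mol. Against this number, the blind forecast of 48.0 kcal/mol for the barrier in electronic energy above the minimum at the reactant end of the path at ωB97M-V/def2-TZVP//B3LYP-D3(BJ)/def2-SVP in the gas phase was 51.8 kcal/mol too low.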